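A: Here is the step as drawn: `CO/[C:1](=[C:4](\C)[CH-:5][N+:9]#[C:10]C)[CH3:6]>>CO[C:1](/[C:4](C)=[CH:5]\[N:9]=[CH:10]\C)=[CH2:6]`. On the left, C1 carries a methoxy group and the methyl carbon C6, and H6 is bonded to C6. C1 is double-bonded to C4, which carries a methyl group and is joined to C5. C5 bears the formal negative charge and is bonded to N9, which bears the formal positive charge. N9 is triple-bonded to C10, and C10 carries a methyl group.

B: What has to change?

A: H6-C6 breaks and H6-C10 forms. C6-C1 rises to a double bond, C4-C5 rises to a double bond, C1-C4 drops to a single bond, and N9-C10 drops to a double bond.

As drawn, from left to right, this step is a [1,6] shift of hydrogen from a methyl group, cis to the dipole on the far carbon of the vinyl group, to the nitrile carbon of a C-vinyl nitrile ylide, giving a 2-azatriene.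

B: How high is the barrier for that hydrogen's passage, and how far does the number differ from level to level?

A: The saddle point and the minima on both sides were optimised at B3LYP-D3(BJ)/def2-SVP, in the gas phase. Each other level is a single point on those structures. Unless something else is named, barriers are counted from the minimum at the reactant end of the path and given in electronic energy, in the gas phase, at B3LYP-D3(BJ)/def2-SVP.

B: Take the shifts ahead of the barriers. What happens on a change of basis set alone?

A: Going from B3LYP-D3(BJ)/def2-SVP to B3LYP-D3(BJ)/6-31G(d)//B3LYP-D3(BJ)/def2-SVP, in electronic energy in the gas phase, moves the barrier, counted from the minimum at the reactant end of the path, by 0.1 kcal/mol: the two values count as about the same.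

B: And the next basis set?

A: Going from B3LYP-D3(BJ)/def2-SVP to B3LYP-D3(BJ)/def2-TZVP//B3LYP-D3(BJ)/def2-SVP, in electronic energy in the gas phase, raises the barrier, counted from the minimum at the reactant end of the path, by 1.2 kcal/mol.

B: Now the levels built on other functionals.

A: Going from B3LYP-D3(BJ)/def2-SVP to ωB97X-D/def2-SVP//B3LYP-D3(BJ)/def2-SVP, in electronic energy in the gas phase, raises the barrier, counted from the minimum at the reactant end of the path, by 1.2 kcal/mol. Going from B3LYP-D3(BJ)/def2-SVP to M06-2X/6-31G(d)//B3LYP-D3(BJ)/def2-SVP, in electronic energy in the gas phase, raises the barrier, counted from the minimum at the reactant end of the path, by 2.5 kcal/mol.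

B: What are the barriers themselves, in that order?

A: The geometry's own level gives a barrier that comes to 9.0 kcal/mol in electronic energy above the minimum at the reactant end of the path at B3LYP-D3(BJ)/def2-SVP in the gas phase. Next comes a barrier that comes to 9.1 kcal/mol in electronic energy above the minimum at the reactant end of the path at B3LYP-D3(BJ)/6-31G(d)//B3LYP-D3(BJ)/def2-SVP in the gas phase. The basis set after it yields a barrier that comes to 10.2 kcal/mol in electronic energy above the minimum at the reactant end of the path at B3LYP-D3(BJ)/def2-TZVP//B3LYP-D3(BJ)/def2-SVP in the gas phase. For the third single point, the calculation has a barrier that comes to 10.2 kcal/mol in electronic energy above the minimum at the reactant end of the path at ωB97X-D/def2-SVP//B3LYP-D3(BJ)/def2-SVP in the gas phase. The remaining level yields a barrier that comes to 11.5 kcal/mol in electronic energy above the minimum at the reactant end of the path at M06-2X/6-31G(d)//B3LYP-D3(BJ)/def2-SVP in the gas phase.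

B: And the two ends of the path, level by level?

A: The computed starting value is a reaction energy that comes to -21.4 kcal/mol in electronic energy between the minima at the two ends of the path at B3LYP-D3(BJ)/def2-SVP in the gas phase. Beside it stands a reaction energy that comes to -22.7 kcal/mol in electronic energy between the minima at the two ends of the path at B3LYP-D3(BJ)/6-31G(d)//B3LYP-D3(BJ)/def2-SVP in the gas phase. The next single point has a reaction energy that comes to -23.2 kcal/mol in electronic energy between the minima at the two ends of the path at B3LYP-D3(BJ)/def2-TZVP//B3LYP-D3(BJ)/def2-SVP in the gas phase. Then comes a reaction energy that comes to -24.1 kcal/mol in electronic energy between the minima at the two ends of the path at ωB97X-D/def2-SVP//B3LYP-D3(BJ)/def2-SVP in the gas phase. The series closes with a reaction energy that comes to -25.0 kcal/mol in electronic energy between the minima at the two ends of the path at M06-2X/6-31G(d)//B3LYP-D3(BJ)/def2-SVP in the gas phase.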